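`C[C@H:8]([OH:6])[C@@H:5](N)O`

An amino group, a hydroxyl group and one hydrogen sit on C5 in `C[C@H:8]([OH:6])[C@@H:5](N)O>>N[CH2:5]O.C[CH:8]=[O:6]`, and the adjacent C8 bears a methyl group, one hydrogen and a second hydroxyl group, made up of O6 and H6. Sorted by what happens to the bonds, this step stands with steps that start from one molecule, from two public data sets, recomputed at one level, in which likewise a carbon-hydrogen bond forms, a carbon-carbon bond breaks, a hydrogen-oxygen bond breaks and a carbon-oxygen single bond becomes a double bond. The class takes in which changing bonds share an atom and leaves out all else in a structure; in size the members go up to 10 non-hydrogen atoms. The reactant is one open-chain molecule of three carbons, with C5 and C8 drawn as stereocentres of defined configuration, and no atom in the drawing carries a formal charge. O6 and C5 are linked through C8: H6 stands on an oxygen one carbon away from C5. In the step the chain comes apart at C5-C8, which breaks; O6-H6 breaks too, and the new bond C5-H6 forms on the carbon that gives up C8. C8-O6 rises to a double bond. Two molecules result: aminomethanol, in which C5 now bears two hydrogens, the former H6 among them, and acetaldehyde, in which C8 bears O6 as its carbonyl oxygen. At the saddle point the reacting atoms C5, C8, O6 and H6 form a ring of four atoms, and each of the four changing bonds is one side of that ring. In this class one molecule passes through the saddle point; level, geometries and harmonic frequencies: B3LYP-D3(BJ)/def2-SVP, gas phase; both barriers count from the minimum at the reactant end of the path. No vibration is ever at rest; what all of them keep at absolute zero is the zero-point energy, and its change enters the barrier. This step has an electronic barrier of 91.9 kcal/mol; with zero-point energy it stands at 86.2 kcal/mol: a correction of -5.7 kcal/mol. Counted over 191 of the class's steps, the correction has a median of -4.9 kcal/mol; the middle four fifths reach from -5.7 kcal/mol to -3.9 kcal/mol; the step told here lies at the lower end of that range. A margin of 1.0 kcal/mol around the electronic barrier less 4.9 kcal/mol took in at least four in five of these steps: keep it for a further step. On this step the rule predicts 87.0 kcal/mol, the calculation finds 86.2 kcal/mol, 0.8 kcal/mol away, inside the margin.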